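`C/[CH:3]=[N:6]\O.N/[CH:2]=[CH:8]\[NH2:5]`

A methyl group and a hydrogen sit on C3 of the oxime `C/[CH:3]=[N:6]\O`, and a hydroxyl group sits on N6, the other end of its C3-N6 double bond. In the alkene `N/[CH:2]=[CH:8]\[NH2:5]` an amino group sits on C2, and C8 bears the amino nitrogen N5, which carries H5. These two molecules give `[H]/[N:5]=[CH:8]/[CH:2](N)[CH:3](C)[NH:6]O`. What changes in this step is this: a carbon-carbon bond forms, a hydrogen-nitrogen bond forms, a hydrogen-nitrogen bond breaks, a carbon-nitrogen single bond becomes a double bond, a carbon-carbon double bond becomes a single bond and a carbon-nitrogen double bond becomes a single bond; the class of this step holds steps that start from two molecules, taken from a public data set and computed anew, that share one pattern of such changes with it. The class takes in which changing bonds share an atom and leaves out all else in a structure; in size the members go up to 10 non-hydrogen atoms.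

Which atoms of the two molecules meet? C3 of the oxime meets C2 of the alkene, and the new bond C3-C2 forms between them.

Where does the hydrogen go? H5 passes from the amino nitrogen of the alkene to the oxime nitrogen: N5-H5 breaks and N6-H5 forms. At the saddle point C3, C2, C8, N5, H5 and N6 make up a ring of six atoms.

What becomes of the double bonds? C2-C8 drops to a single bond, C3-N6 drops to a single bond, and N5-C8 rises to a double bond.

What is new in the product? One end is now an imine, with a single hydrogen left on N5. At the other end, N6 bears the former H5 beside its hydroxyl group.

Barriers from the separated molecules, in electronic energy, in the gas phase, on geometries optimised at B3LYP-D3(BJ)/def2-SVP. At B3LYP/def2-SVP this step's barrier is 28.5 kcal/mol, at B3LYP-D3(BJ)/def2-SVP 21.3 kcal/mol: a move by -7.2 kcal/mol. For that change the class's median is -7.0 kcal/mol over 34 steps computed alike; eight of ten lie between -7.8 kcal/mol and -5.3 kcal/mol; this step lies inside that span. The barrier at B3LYP-D3(BJ)/def2-SVP of a next step computed alike is estimated by its barrier at B3LYP/def2-SVP with the class's median added, give or take 1.7 kcal/mol: in the class itself that held for eight of ten or more of the steps. If nothing is added, this step's barrier at B3LYP/def2-SVP is 7.2 kcal/mol off the one at B3LYP-D3(BJ)/def2-SVP; the class's median added gives a sum of 21.5 kcal/mol, 0.2 kcal/mol away: within the allowance. This step is itself among the 34 steps counted.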